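Which bonds change in `[CH:7]#[N+:1][O-:3].FC(F)(F)[CH:8]=[O:6]>>FC(F)(F)[C@@H:8]1[O:3][N:1]=[CH:7][O:6]1`, how far has each come at the transition state, and how high is the barrier?

To read the frontier orbitals, name the molecules: partner A is `[CH:7]#[N+:1][O-:3]`, which bears N1, O3 and C7, and partner B is `[O:6]=[CH:8]C(F)(F)F`, which bears O6 and C8. For partner A, the calculation places the HOMO of partner A at -7.5 eV at B3LYP-D3(BJ)/def2-SVP and the LUMO of partner A at 0.3 eV at B3LYP-D3(BJ)/def2-SVP. Partner B has the HOMO of partner B at -8.3 eV at B3LYP-D3(BJ)/def2-SVP and the LUMO of partner B at -2.2 eV at B3LYP-D3(BJ)/def2-SVP. Which pairing of a filled with an empty orbital lies closer? Here, the gap from the HOMO of partner B to the LUMO of partner A at B3LYP-D3(BJ)/def2-SVP, 8.6 eV, is larger than the gap from the HOMO of partner A to the LUMO of partner B at B3LYP-D3(BJ)/def2-SVP, 5.3 eV.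

The step drawn here, read from left to right, is a 1,3-dipolar cycloaddition of a nitrile oxide to a carbonyl group.

Now the drawn structures. Two bonds form, C7-O6 and O3-C8, and they close a ring of five atoms: C8, O3, N1, C7 and O6. O6-C8 drops to a single bond. C7-N1 is drawn triple on the left and double on the right, while N1-O3 is drawn single on both sides. In partner A, N1 carries a formal positive charge and O3 a formal negative one, and C7 bears one hydrogen. The trifluoromethyl group sits on C8, which also bears one hydrogen. Two questions stand open: how evenly do the new bonds grow, and where between reactant and product does the saddle point lie?

The optimised structure has lengths of 1.99 Å for C7-O6 and 2.06 Å for O3-C8 at the transition state, and it shows a single imaginary frequency of 463i cm-1. For the next figures, the charges are IAO charges and the bond orders are of Wiberg's kind, in the IAO basis, at B3LYP-D3(BJ)/def2-SVP. The new bonds appear as C7-O6 with a bond order of 0.31 at the transition state and O3-C8 with a bond order of 0.33. Of the bonds already present, the saddle point holds C7-N1 with a bond order of 2.22, O6-C8 with a bond order of 1.59 and N1-O3 with a bond order of 1.34. How far does that place the new bonds? In this structure, the two forming bonds have made 31% of their change in bond order on average, and at the transition state, O3-C8 and C7-O6 are about equally far along. The saddle point is early, and along the path the bonds change in one stage.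

Which partner gives electrons at this point? The charges answer it: partner A has given up 0.12 e of charge at the transition state, and partner B has taken up 0.12 e of charge at the transition state.

The energies come next, and energies are given in free energy (harmonic, 1 atm) at ωB97M-V/def2-TZVP//B3LYP-D3(BJ)/def2-SVP in the gas phase, unless something else is named, and a barrier is counted from the complex of the two partners. What does it cost to bend each partner into shape? In the calculation, the electronic distortion energy of partner A at B3LYP-D3(BJ)/def2-SVP in the gas phase, 24.4 kcal/mol, is larger than that of partner B, 5.8 kcal/mol. Set against the attraction of the bent partners, the 24.4 kcal/mol of electronic energy to distort partner A, the 5.8 kcal/mol of electronic energy to distort partner B and the electronic interaction energy of -21.6 kcal/mol between them add up to the barrier of 8.6 kcal/mol in electronic energy above the separated molecules at B3LYP-D3(BJ)/def2-SVP in the gas phase.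

How high is the step from the complex? The computed climb is a barrier of 18.9 kcal/mol in free energy (harmonic, 1 atm) above the complex of the two partners at ωB97M-V/def2-TZVP//B3LYP-D3(BJ)/def2-SVP in the gas phase. Where does the step end? The path closes the ring with a -30.9 kcal/mol reaction energy in free energy (harmonic, 1 atm) between the minima at the two ends of the path at ωB97M-V/def2-TZVP//B3LYP-D3(BJ)/def2-SVP in the gas phase.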